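Which bonds have to be made and which broken in `[CH:5]#[N+:7][CH2-:6].CC/[CH:4]=[CH:1]/C=O>>CC[C@@H:4]1[CH:5]=[N:7][CH2:6][C@H:1]1C=O`? Reading the labels across the arrow, two bonds form, C5-C4 and C6-C1, and no bond breaks outright. C4-C1 drops to a single bond.

What does each partner bring? The first, `[CH:5]#[N+:7][CH2-:6]`, is a chain of three heavy atoms: C5, N7 and C6. C5 bears one hydrogen and is triply bonded to N7. N7 carries the formal positive charge. C6 is a methylene end with the formal negative charge, singly bonded to N7. The second partner, `CC/[CH:4]=[CH:1]/C=O`, has its double bond between C4 and C1. C4 bears an ethyl group and C1 a formyl group, and the drawing puts these two groups on opposite sides of the double bond.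

Which end meets which carbon? C5, the end with the one hydrogen, bonds to C4, the carbon with the ethyl group. C6, the methylene end, bonds to C1, the carbon with the formyl group. Each end of the three-atom chain thus takes one carbon of the double bond.

What does the product look like? Going round `CC[C@@H:4]1[CH:5]=[N:7][CH2:6][C@H:1]1C=O` gives C4, C5, N7, C6, C1 and back to C4: a ring of five atoms, four carbons and one nitrogen. Between C5 and N7 the triple bond of the first partner is now a double bond. C6 is a plain ring methylene between N7 and C1, and both formal charges are gone. C4 and C1 are now stereocentres, with the ethyl group on the one and the formyl group on the other, and the formyl group itself is untouched as drawn.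

This step passes through one transition state, and in it the formyl group is s-trans to the reacting double bond. How high does that transition state stand?

Each number in a solvent rests on single points at the gas-phase geometries, in electronic energy at B3LYP-D3(BJ)/def2-SVP, and is set against the gas phase; the barrier is counted from the complex of the two partners; up to 0.5 kcal/mol counts as about the same. For this step the calculation gives a barrier of 6.2 kcal/mol in the gas phase. With the conductor-like model, acetonitrile lowers the barrier by 1.9 kcal/mol; toluene lowers it by 0.9 kcal/mol. With SMD, acetonitrile lowers the barrier by 1.3 kcal/mol; toluene lowers it by 0.7 kcal/mol. For acetonitrile SMD leaves the barrier 0.6 kcal/mol above the conductor-like model's, the larger of the two gaps between the models.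

The charges are IAO charges. The labelled atoms are C5, N7 and C6 of the three-atom chain and C4 and C1 of the double bond: C5-C4 and C6-C1 form, C4-C1 drops to a single bond, and N7-C6 is drawn single on both sides. Signs aside, the labelled atoms bear 0.12 e less charge at the transition state than at the reactant end of the path. Take 100 steps computed alike whose labelled atoms bear over 0.10 e less charge, signs aside, at the transition state: acetonitrile in the conductor-like model lowers the barrier in 31 of them, leaves it about the same in 36 and raises it in 33; this step is among the 31 with the lower barrier; in SMD acetonitrile lowers this step's barrier.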